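How high is the barrier in this step? I turn to the drawing, a bicyclic ketone meeting an iridium hydride. `CC1(C)[C@@H]2CC[C@@]1(c1nc(-c3cccnc3)no1)[C:5](=[O:7])C2.[IrH+:6]<-1<-2<-3<-45(<-[NH2:1]CC[N:3]5S(=O)(=O)C)<-[c]5(C)[c]4(C)[c]1(C)[c]2(C)[c-]35C>>CC1(C)[C@@H]2CC[C@@]1(c1nc(-c3cccnc3)no1)[C@H:5]([OH:7])C2.[Ir+:6]<-1<-2<-3<-45(<-[c]6([c]1([c]4([c]3(C)[c-]62C)C)C)C)[NH:1]CC[N:3]5S(=O)(C)=O`. What happens here is the reduction of a carbonyl group by an iridium hydride and the amine bound beside it. I start with the ketone. C5 carries O7 and is bonded to a bridgehead carbon. That bridgehead carries an oxadiazole ring, and a pyridine ring sits on the oxadiazole. Now the metal. In the starting complex Ir6 carries pentamethylcyclopentadienyl and a mesylated ethylenediamine. H6 sits on Ir6, H1 sits on N1, and N1 is bonded to Ir6. The source of both geometries and energies is the neural network potential OrbMol v2. I list the changes next. As drawn, C5-H6 and O7-H1 form, and Ir6-H6 and N1-H1 break. The whole is neutral, as the charges drawn on the metal and on its ring cancel. The two drawn molecules lie together as one complex at the start and at the end.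

The forecaster had the structures, the type of step, the method and a remark on the start, but no number. It took H6 as strongly hydridic, fed by the electron-rich ring of methyl-bearing carbons, while the mesyl group on N3 kept N1-H1 acidic enough to donate its proton. It pictured a concerted but asynchronous event, with H6 reaching C5 first and H1 following late across a growing hydrogen bond to O7. It reasoned that the rigid cage beside C5, with its quaternary carbon and dimethyl bridge, resisted the methylated ring and raised the barrier somewhat, though the electron-poor heteroaryl group activated C5 and partly offset that. Charge separation at the transition state had no surroundings to ease it in the gas phase, but the forecaster reckoned the contact between H1 and O7 compensated well. At the end point it paired a strong alcohol with an unsaturated amido metal centre, where donation from nitrogen partly repaid the lost iridium-hydride bond, and it judged the step a little uphill, with a mid-to-slightly-late saddle point.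

Now the calculation. OrbMol v2 was fitted to ωB97M-V/def2-TZVPD; a small network trained at this level on similar steps corrected the electronic energies. I take the energies first. Counting starts at the starting minimum, with gas-phase electronic energy. I read a barrier that comes to 25.3 kcal/mol. One conformer and arrangement of the partners was followed, and a lower one is not ruled out. The second minimum sits 4.7 kcal/mol above the first. That leaves a return barrier of 20.6 kcal/mol. Zero-point energy is missing from the electronic energies, and a hydrogen moves in this step. I hold the forecast to these energies. For the barrier the guess came to 13.0 kcal/mol, 12.3 kcal/mol too low. On the end minus the start the forecaster offered 3.0 kcal/mol, which is 1.7 kcal/mol too low.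

Next I follow the hydride. Ir6-H6 moves from 1.59 Å at the outset to 1.90 Å at the top. C5-H6 runs from 1.25 Å at the top to 1.09 Å at the finish. The guess for Ir6-H6 at the saddle, 1.74 Å, proved 0.16 Å too short. The guess for C5-H6 at the transition state, 1.50 Å, turned out 0.25 Å too long. At the saddle point the hydride lies nearer to carbon than to the metal but still bridges both, and the proton is on the move. The angle Ir6-H6-C5 measures 143° at the top. Now the proton. N1-H1 is 1.02 Å at the outset and 1.16 Å at the top. The angle N1-H1-O7 is 161° at the top. O7-H1 is 0.97 Å at the finish. The saddle-point length of O7-H1 is left out, as the method fixes it less well. I check the carbonyl. O7-C5 reads 1.32 Å at the top, against 1.21 Å at the outset and 1.42 Å at the finish. Last comes the chelate on the metal. At the top Ir6-N1 reads 2.10 Å; it is 2.15 Å at the outset and 1.94 Å at the finish. Ir6-N3 reads 2.08 Å at the top, against 2.11 Å at the outset and 2.04 Å at the finish.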